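`CCC(=O)[CH2:5][c:6]1[n:7][o:8][c:9](=O)[o:3]1`

Look at what hangs on the ring. C6 is the ring carbon that carries the side chain, and the atom next to it outside the ring is C5, a methylene carbon. Besides its hydrogens, C5 has two neighbours: C6 on one side and a ketone carbonyl on the other, and that carbonyl carries an ethyl group. The substrate, `CCC(=O)[CH2:5][c:6]1[n:7][o:8][c:9](=O)[o:3]1`, is therefore a ketone with an ethyl group on one flank and a methylene on the other, and the methylene ties it to a five-membered ring. The ring runs C6, N7, O8, C9, O3 and back to C6: two carbons, one nitrogen, two oxygens. C9 carries a carbonyl oxygen outside the ring, so it is a carbonyl carbon flanked by the two ring oxygens, O8 and O3. N7 stands between C6 and O8, so the ring contains a nitrogen-oxygen link. The side chain on C6 is the ring's one substituent apart from that carbonyl oxygen.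

In this step the ring comes apart and the side chain changes its point of attachment. C5-C6 breaks and C5-N7 forms, so the methylene carbon moves from the ring carbon to the ring nitrogen. N7-O8 breaks and C9-O3 breaks, which opens the ring at two places and gives two fragments. C6-O3 rises to a double bond, and O8-C9 rises to a double bond. One fragment is C9 with O8 and its carbonyl oxygen: carbon dioxide, `O=C=O`. The other is the isocyanate `CCC(=O)[CH2:5][N:7]=[C:6]=[O:3]`, in which C6 stands between N7 and O3. The ketone carbonyl and the ethyl group come through unchanged, and the product chain reads ethyl, ketone carbonyl, methylene, isocyanate nitrogen.

A card of this reaction's class is counted over 32 reactions that we have computed ourselves, each with a path that joins its two ends; each is, as drawn, a loss of carbon dioxide from a dioxazolone to an isocyanate (the Lossen type); all of them start from a 1,4,2-dioxazol-5-one whose group at position 3 is bound through a saturated carbon or is a 2-bromophenyl, 2-furyl, oxazol-2-yl or pyridin-3-yl group, and have 7 to 13 non-hydrogen atoms in all; of this reaction the same holds, and the card was counted without it. Energies are electronic energies at ωB97M-V/def2-TZVP//B3LYP-D3(BJ)/def2-SVP in the gas phase; a barrier counts from the minimum at the reactant end of the path. From 41.5 kcal/mol to 43.8 kcal/mol run the middle eight tenths of the card's barriers; their median, 42.3 kcal/mol, is what the card estimates for this reaction. With each member left out in turn, the median of the others misses its barrier by 1.2 kcal/mol on the mean and comes within two kcal/mol for 88% of them. Calculated, this reaction's barrier is 41.7 kcal/mol. That lies inside the span of the card's middle eight tenths. The estimate is 0.6 kcal/mol too high; this miss is smaller than the card's mean error, 1.2 kcal/mol. At the saddle point, C5-N7 measures 2.16 Å to 2.29 Å in eight of ten of the card's reactions; the estimate, their median, is 2.21 Å, the calculated length 2.20 Å, 0.01 Å apart; C5-C6 measures 1.53 Å to 1.62 Å in eight of ten of the card's reactions; the estimate, their median, is 1.57 Å, the calculated length 1.56 Å, 0.01 Å apart; N7-O8 measures 1.92 Å to 1.96 Å in eight of ten of the card's reactions; the estimate, their median, is 1.93 Å, the calculated length 1.92 Å, 0.01 Å apart; C9-O3 measures 2.15 Å to 2.25 Å in eight of ten of the card's reactions; the estimate, their median, is 2.19 Å, the calculated length 2.21 Å, 0.02 Å apart. As judged by how far its bonds have changed, the saddle point is central.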